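How high is the barrier for this step, and how far does the number differ from level to level?

Let us start with the drawing: `FC(F)(F)/[C:6]([CH:1]=[CH2:9])=[CH:2]\CCC/[CH:3]=[CH:5]/Cl>>FC(F)(F)[C:6]1=[CH:1][CH2:9][C@H:5](Cl)[C@H:3]2CCC[C@@H:2]12`. C6 carries the trifluoromethyl group and is bonded to both C1 and C2. In the reactant, C1 is double-bonded to the methylene end C9, and C6 is double-bonded to C2. Three methylene groups link C2 to C3, and C3 is double-bonded to C5, which bears the chlorine.

The step drawn here, read from left to right, is an intramolecular Diels-Alder reaction.

Reading across the arrow, C9-C5 and C2-C3 are new bonds, C1-C6 rises to a double bond, and C9-C1, C6-C2 and C5-C3 each drop to a single bond. The product has a six-membered ring fused to a five-membered ring.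

The saddle point and the minima on both sides were optimised at B3LYP-D3(BJ)/def2-SVP. The ring fusion at that saddle point is cis. How high is the barrier at the level of those geometries? What do other levels give as single points on them, and how far does each value lie from the first?

What follows is electronic energy at B3LYP-D3(BJ)/def2-SVP in the gas phase, with each barrier counted from the reactant at its lowest located minimum, wherever nothing else is named. For this step the calculation gives a 22.3 kcal/mol barrier at B3LYP-D3(BJ)/def2-SVP in the gas phase, in electronic energy, above the reactant at its lowest located minimum.

The first single point carries a 26.3 kcal/mol barrier at B3LYP/def2-SVP//B3LYP-D3(BJ)/def2-SVP in the gas phase, in electronic energy, above the reactant at its lowest located minimum. Next stands a 20.0 kcal/mol barrier at PBE0-D3(BJ)/def2-SVP//B3LYP-D3(BJ)/def2-SVP in the gas phase, in electronic energy, above the reactant at its lowest located minimum. With another basis set, the step has a 22.0 kcal/mol barrier at B3LYP-D3(BJ)/6-31G(d)//B3LYP-D3(BJ)/def2-SVP in the gas phase, in electronic energy, above the reactant at its lowest located minimum. That basis set with another functional brings a 23.9 kcal/mol barrier at M06-2X/6-31G(d)//B3LYP-D3(BJ)/def2-SVP in the gas phase, in electronic energy, above the reactant at its lowest located minimum. The remaining value is a 24.1 kcal/mol barrier at B3LYP-D3(BJ)/def2-TZVP//B3LYP-D3(BJ)/def2-SVP in the gas phase, in electronic energy, above the reactant at its lowest located minimum.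

What about the other side of the saddle point, the product? At the level of the geometries, the step has a -41.8 kcal/mol reaction energy at B3LYP-D3(BJ)/def2-SVP in the gas phase, in electronic energy, between the reactant and the product, each at its lowest located minimum. Beside it stands a -39.9 kcal/mol reaction energy at B3LYP/def2-SVP//B3LYP-D3(BJ)/def2-SVP in the gas phase, in electronic energy, between the reactant and the product, each at its lowest located minimum. Then comes a -52.6 kcal/mol reaction energy at PBE0-D3(BJ)/def2-SVP//B3LYP-D3(BJ)/def2-SVP in the gas phase, in electronic energy, between the reactant and the product, each at its lowest located minimum. The following entry is a -42.2 kcal/mol reaction energy at B3LYP-D3(BJ)/6-31G(d)//B3LYP-D3(BJ)/def2-SVP in the gas phase, in electronic energy, between the reactant and the product, each at its lowest located minimum. Next to that stands a -47.9 kcal/mol reaction energy at M06-2X/6-31G(d)//B3LYP-D3(BJ)/def2-SVP in the gas phase, in electronic energy, between the reactant and the product, each at its lowest located minimum. The remaining value is a -37.3 kcal/mol reaction energy at B3LYP-D3(BJ)/def2-TZVP//B3LYP-D3(BJ)/def2-SVP in the gas phase, in electronic energy, between the reactant and the product, each at its lowest located minimum.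

Now take each barrier against the level of the geometries, in the same order as before. Beginning with the first single point, from B3LYP-D3(BJ)/def2-SVP to B3LYP/def2-SVP//B3LYP-D3(BJ)/def2-SVP the barrier, counted from the reactant at its lowest located minimum, rises by 4.0 kcal/mol; both barriers are in electronic energy in the gas phase. For the next one, from B3LYP-D3(BJ)/def2-SVP to PBE0-D3(BJ)/def2-SVP//B3LYP-D3(BJ)/def2-SVP the barrier, counted from the reactant at its lowest located minimum, falls by 2.3 kcal/mol; both barriers are in electronic energy in the gas phase. Turning to another basis set, from B3LYP-D3(BJ)/def2-SVP to B3LYP-D3(BJ)/6-31G(d)//B3LYP-D3(BJ)/def2-SVP the barrier, counted from the reactant at its lowest located minimum, moves by 0.3 kcal/mol: the two values count as about the same; both barriers are in electronic energy in the gas phase. With the second functional on that basis set, from B3LYP-D3(BJ)/def2-SVP to M06-2X/6-31G(d)//B3LYP-D3(BJ)/def2-SVP the barrier, counted from the reactant at its lowest located minimum, rises by 1.6 kcal/mol; both barriers are in electronic energy in the gas phase. Finally, from B3LYP-D3(BJ)/def2-SVP to B3LYP-D3(BJ)/def2-TZVP//B3LYP-D3(BJ)/def2-SVP the barrier, counted from the reactant at its lowest located minimum, rises by 1.8 kcal/mol; both barriers are in electronic energy in the gas phase.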